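`CCC[C@@H:7]1[CH2:1][CH2:6][C:9]1=O`

A propyl chain sits on C7, the carbonyl carbon C9 stands right next to it, and C1 and C6 are plain methylene carbons: all of that can be read off the drawing, `CCC[C@@H:7]1[CH2:1][CH2:6][C:9]1=O>>CCC[CH:7]=[CH2:1].O=[C:9]=[CH2:6]`.

The step drawn here, read from left to right, is a [2+2] cycloreversion of a cyclobutanone to a ketene and an alkene.

Notes for later, starting with the left side. The reactant is a cyclobutanone, with four carbons in the ring and one oxygen outside it. Going round the ring: C9 holds the carbonyl oxygen and has C6 and C7 as its ring neighbours. C6 and C1 are bonded to each other, and each bears two hydrogens and no other group. C7 is bonded to C1 and to C9, and it bears one hydrogen and the propyl chain. C7 is also the one stereocentre in the drawing. The propyl chain is straight, attached through its end carbon, and none of its bonds changes between the two sides. The carbon-oxygen double bond at C9 stays as drawn, and every hydrogen stays on its carbon.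

Now the changes. Two ring bonds are involved in breaking, and they share no atom: C6-C1 breaks, and C7-C9 breaks. The other two ring bonds stay in place with a new order: C6-C9 rises to a double bond, and C1-C7 rises to a double bond. No bond forms between atoms that were unbonded on the left. One molecule gives two. In the ketene `[CH2:6]=[C:9]=O`, C9 now bears two double bonds, one to oxygen and one to C6. In the alkene `[CH2:1]=[CH:7]CCC`, C1 is a terminal methylene, and C7 is an alkene carbon bearing the propyl chain, with its stereocentre gone.

Both barriers count from the reactant at its lowest located minimum, at B3LYP-D3(BJ)/def2-SVP in the gas phase, with geometries and harmonic frequencies of that level; in this class one molecule passes through the saddle point.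

Added here is the change in zero-point energy, the energy that a molecule's vibrations keep even at absolute zero.

53.4 kcal/mol in electronic energy, 50.9 kcal/mol with zero-point energy: a correction of -2.5 kcal/mol.

In the 44 reactions counted for this class the median correction is -2.2 kcal/mol, four in five from -2.6 kcal/mol to -2.0 kcal/mol.

What to try on a further reaction of the class: take off 2.2 kcal/mol, allow a margin of 0.4 kcal/mol; at least four cases in five stayed inside that.

53.4 kcal/mol less 2.2 kcal/mol leaves 51.2 kcal/mol; computed: 50.9 kcal/mol; the gap, 0.3 kcal/mol, lies inside the margin.

How often such an estimate holds was counted on some computed cases of the class; for further cases it may hold less often.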